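`[CH2:9]=[N+:3]=[N-:5].CC(C)[C:8]#[CH:7]>>CC(C)[C:8]1=[CH:7][N:5]=[N:3][CH2:9]1`

`[CH2:9]=[N+:3]=[N-:5].C[Si](C)(C)[C:8]#[CH:7]>>C[Si](C)(C)[C:8]1=[CH:7][N:5]=[N:3][CH2:9]1`

The two reactions drawn here belong to one class: read from left to right, each is a 1,3-dipolar cycloaddition of a diazo compound to an alkyne.

The single change between the two structures is the group on C8: the isopropyl member carries an isopropyl group there, and the trimethylsilyl member carries a trimethylsilyl group, attached through its silicon atom. In both members, the alkyne is terminal, with C8 as its substituted carbon and C7 as the carbon bearing hydrogen. The other molecule is diazomethane, a chain of C9, N3 and N5 with a formal positive charge on N3 and a formal negative charge on N5. Two bonds form in each reaction, C9-C8 and N5-C7, and none is drawn as breaking. C8-C7 drops to a double bond, and C9-N3 drops to a single bond. The varied group therefore stands on an atom that acquires a new bond. Each product is a five-membered ring of C8, C7, N5, N3 and C9, with C9 as its methylene carbon and the varied group still on C8.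

The zero of both barriers is the separated molecules; the kind of energy and the medium stay the same throughout: electronic energy, in the gas phase; at 1.0 kcal/mol or less a gap counts as too close to call; the energies at both levels rest on the geometries optimised at B3LYP-D3(BJ)/def2-SVP. For the isopropyl member the barrier at B3LYP-D3(BJ)/def2-SVP is 14.9 kcal/mol, for the trimethylsilyl member it is 12.7 kcal/mol; the gap is 2.2 kcal/mol, and the lower barrier is the trimethylsilyl member's. At ωB97M-V/def2-TZVP, the isopropyl member has a barrier of 18.3 kcal/mol and the trimethylsilyl member one of 16.5 kcal/mol, a gap of 1.8 kcal/mol with the trimethylsilyl member as the lower. Going from B3LYP-D3(BJ)/def2-SVP to ωB97M-V/def2-TZVP, the barrier of the isopropyl member moves by +3.4 kcal/mol, that of the trimethylsilyl member by +3.8 kcal/mol; taken as the trimethylsilyl member's barrier less the isopropyl member's, the gap is -2.2 kcal/mol at B3LYP-D3(BJ)/def2-SVP and -1.8 kcal/mol at ωB97M-V/def2-TZVP, a move of 0.4 kcal/mol. Across 327 counted pairs of 313 reactions in this class, a gap moves by 0.4 kcal/mol in the median where a barrier moves by 3.5 kcal/mol (sizes alone), and by 1.1 kcal/mol or less in eight pairs of ten; where the gap is called at B3LYP-D3(BJ)/def2-SVP, in 226 pairs, the order holds at ωB97M-V/def2-TZVP in 209, turns in 4 and is too close to call in 13; this pair is among those counted. When a further pair of the class is taken up, take the gap at B3LYP-D3(BJ)/def2-SVP as the estimate of the gap at ωB97M-V/def2-TZVP, usually to within 1.1 kcal/mol; a barrier by itself moves by 3.5 kcal/mol in the median, at least twice as far as a gap (0.4 kcal/mol); none of these numbers says how accurate either level is. The gap of this pair moves by 0.4 kcal/mol, which lies within the 1.1 kcal/mol of eight in ten; the pair's order holds: the trimethylsilyl member has the lower barrier at B3LYP-D3(BJ)/def2-SVP and at ωB97M-V/def2-TZVP.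

How often such an estimate holds was counted on some computed cases of the class; for further cases it may hold less often.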